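`CC(=O)[C@@H:3]1[CH2:1][C:7](c2ccccc2)=[N:8]1>>CC(=O)/[CH:3]=[N:8]\[C:7](c1ccccc1)=[CH2:1]` and `c1ccc([C:7]2=[N:8][C@H:3](C3CC3)[CH2:1]2)cc1>>c1ccc([C:7](/[N:8]=[CH:3]\C2CC2)=[CH2:1])cc1`.

The two reactions shown share their class: either one, taken from left to right as drawn, is a four-electron ring opening of a 1-azetine.

The single change between the two structures is the group on C3: an acetyl group in the acetyl member, a cyclopropyl group in the cyclopropyl member. On the left-hand side of each reaction stands a four-membered ring of one nitrogen atom and three carbon atoms. Its atoms run C1, C3, N8, C7 and back to C1. On the right-hand side of each reaction stands an open chain, in which the same atoms run C3, N8, C7, C1, with C3 and C1 at its two ends. In both members C1-C3 breaks, and the ring is gone with it. C1-C7 rises to a double bond. N8-C3 rises to a double bond. C7-N8 drops to a single bond. In each member the changed group is bonded directly to C3, an atom whose bonds change, on both sides of the reaction: on the left-hand side C3 is the ring atom between C1 and N8, and on the right-hand side it is the end of the chain next to N8.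

One definition serves both members: right-hand side less left-hand side, taken between the reactant and the product, each at its lowest located minimum; what is compared throughout is the reaction energy at B3LYP-D3(BJ)/def2-SVP in the gas phase; lower means more negative or less positive, and a lower member is named only where the two differ by more than 1.0 kcal/mol; neither kind of energy has structures of its own: structures and harmonic frequencies are those of B3LYP-D3(BJ)/def2-SVP; in the free energies the temperature is 298.15 K and each molecule is an ideal gas at 1 atm. For the reaction energy in electronic energy the calculation returns 1.5 kcal/mol for the acetyl member and -4.6 kcal/mol for the cyclopropyl member: the cyclopropyl member is lower in reaction energy by 6.1 kcal/mol. In free energy the reaction energy of the acetyl member is 0.1 kcal/mol and that of the cyclopropyl member -6.0 kcal/mol: the cyclopropyl member is lower in reaction energy by 6.1 kcal/mol. The difference, the cyclopropyl member's reaction energy less the acetyl member's, is what a formal exchange would cost or give: the cyclopropyl member's reaction forwards together with the acetyl member's backwards. The step from electronic energy to free energy changes the reaction energy of the acetyl member by -1.4 kcal/mol and that of the cyclopropyl member by -1.4 kcal/mol: the difference stays at -6.1 kcal/mol, the same to the tenth. For this class the count runs over 313 pairs, which draw on 264 reactions: by size, reaction energies shift by 1.5 kcal/mol in the median and differences change by 0.4 kcal/mol; eight in ten differences change by no more than 1.0 kcal/mol; a lower member is named in electronic energy in 232 pairs; in free energy that member stays lower in 198, gives way in none, and the call is too close in 34; the pairs counted for the class include this pair. On a further pair from this class, take the difference in free energy to be its value in electronic energy: within 1.0 kcal/mol of that value eight times out of ten; in 198 of the 232 ranked pairs the lower member stays the same; single reaction energies are shifted at least twice as much, 1.5 kcal/mol against 0.4 kcal/mol in the median; the accuracy of the harmonic treatment is not what these counts test. In this pair the difference is the same to the tenth at both settings, within the rule's 1.0 kcal/mol; in electronic energy as in free energy, the lower reaction energy belongs to the cyclopropyl member.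

How often such an estimate holds was counted on some computed cases of the class; for further cases it may hold less often.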